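Let us put the reaction on the board: `CC(C)(C)N(c1nnc(Sc2ncc([N+](=O)[O-])s2)s1)[C:4]([O:1][C:7](C)(C)[CH3:9])=[O:3]>>C[C:7](C)=[CH2:9].CC(C)(C)N(c1nnc(Sc2ncc([N+](=O)[O-])s2)s1)[C:4](=[O:1])[OH:3]`. We read the reacting atoms off the drawing. C7 is a tertiary carbon bonded to O1 and to three methyl carbons, and one of those, C9, bears H9. O1 joins C7 to the carbonyl carbon C4, which bears O3 as its double-bonded oxygen. C4 is also bonded to a nitrogen, and that nitrogen carries a tert-butyl group and a thiadiazole ring. The ring is linked through a sulfur atom to a nitrothiazole.

This is a loss of isobutene from a tert-butyl carbamate.

On the right of the arrow, O3-H9 forms, while C7-O1 and C9-H9 break. In the drawn products, C7-C9 turns into a double bond, O1-C4 rises to a double bond and C4-O3 turns into a single bond.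

What would one expect from these structures? The forecaster pictured a transition state like a tight ion pair, with a tert-butyl cation-like fragment against a carbamate-like anion. It reasoned that the tertiary centre C7 would stabilise this positive charge well. It reasoned that O3 would then pluck a proton from the cationic fragment. The forecaster argued that the gas phase would offer no support for charge separation and that this would raise the barrier. The forecaster thought the electron-poor thiadiazole ring would withdraw the nitrogen lone pair and make the departing carbamate a better anion. That should lower the barrier, while O3 should become a slightly weaker base. The forecaster expected the tert-butyl group on nitrogen to twist the carbamate and so to help a little. The forecaster concluded that both effects should bring the barrier below that of a simple carbamate. The forecaster judged that the better leaving group would favour more advanced carbon-oxygen cleavage relative to proton transfer. It expected C7-O1 to be strongly stretched and C9-H9 moderately elongated, with H9 closer to C9 than to O3.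

We begin the measuring with the two bonds that break: the calculation yields C7-O1 measuring 1.47 Å at the start of the path and a C9-H9 distance of 1.09 Å at the reactant end of the path. The next picture has lengths of 1.42 Å for O3-H9 and 2.20 Å for C7-O1 and 1.24 Å for C9-H9 at the saddle. The guess of 2.30 Å for C7-O1 is 0.10 Å longer than the calculated value. The guess of 1.26 Å for C9-H9 is 0.02 Å longer than the calculated value.

Bond orders are of Wiberg's kind, computed with GFN2-xTB. For the three bonds that form or break, we find O3-H9 with a bond order of 0.26 at the saddle point, C7-O1 with a bond order of 0.19 and C9-H9 with a bond order of 0.56. In the carbonyl unit, the optimised structure shows C4-O3 with a bond order of 1.36 and O1-C4 with a bond order of 1.46, and on the isobutene side we see C7-C9 with a bond order of 1.35.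

How large is the barrier? Counting starts at the minimum on the reactant side, in gas-phase electronic energy. Behind both energies and geometries stands OrbMol v2, a neural network potential. The potential was built to copy ωB97M-V/def2-TZVPD. The electronic energies were corrected by a small network taught on like steps at the potential's target DFT level. The climb comes out as a 39.7 kcal/mol barrier. The blind forecast of 38.0 kcal/mol for the barrier lies 1.7 kcal/mol under the calculated value. The barrier is that of one starting conformer.

And the products? The step closes with an energy change of 9.9 kcal/mol, from the first minimum to the last, with the products together as one complex. The electronic energies hold no zero-point energy, while a hydrogen moves in this step.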